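Bonds to make and break in `[BH3-:5][NH3+:1].C/[N:8]=[CH:2]/c1ccncc1>>[BH2:5][NH2:1].C[NH:8][CH2:2]c1ccncc1`: H1-N8 and H5-C2 have to form, H1-N1 and B5-H5 have to break. As drawn, from left to right, this step is a transfer of two hydrogens from an amine borane to an imine.

The amine borane is `[BH3-:5][NH3+:1]`: B5 and N1 joined by a single bond, three hydrogens on each, a formal minus on B5 and a formal plus on N1. Of the three on N1 only H1 moves, and of the three on B5 only H5; the other four stay where they are. The imine is `C/[N:8]=[CH:2]/c1ccncc1`. Its C2-N8 double bond has a methyl group on N8, and on C2 one hydrogen and a pyridine ring, six-membered, with one ring nitrogen. C2 is attached to the ring carbon opposite that ring nitrogen. As drawn, the methyl group and the ring stand on opposite sides of C2-N8. None of the bonds in the ring changes.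

Note to self on who gets what: H1 starts on N1 and ends on N8, H5 starts on B5 and ends on C2. Both hydrogens leave neighbouring atoms of one molecule and arrive on neighbouring atoms of the other. C2-N8 drops to a single bond. B5 and N1 stay bonded to each other and are drawn single on both sides.

New in the products: `[BH2:5][NH2:1]`, with two hydrogens left on B5, two on N1 and the formal charges gone; and `C[NH:8][CH2:2]c1ccncc1`, a secondary amine whose N8 now bears the former H1 and whose C2 now bears the former H5 beside its old hydrogen.

Geometries from B3LYP-D3(BJ)/def2-SVP; on them electronic energies in the gas phase, barriers from the separated molecules. Between M06-2X/def2-TZVP and ωB97M-V/def2-TZVP this step's barrier moves by +1.6 kcal/mol: from 12.3 kcal/mol to 13.9 kcal/mol. Among the 52 steps of its class computed alike the median move is +1.5 kcal/mol; between +0.8 kcal/mol and +2.1 kcal/mol lie eight of ten: this step lies inside that span. Add the class's median to a barrier at M06-2X/def2-TZVP: in eight of ten or more of these steps the sum lay within 0.7 kcal/mol of the barrier at ωB97M-V/def2-TZVP; on a next step of the class allow for as much. For this step too the sum came within the allowance: 13.8 kcal/mol, 0.1 kcal/mol from its barrier at ωB97M-V/def2-TZVP; taken as it is, the barrier at M06-2X/def2-TZVP misses that at ωB97M-V/def2-TZVP by 1.6 kcal/mol; this step is itself among the 52 steps counted.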